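`CO[C:6]1=[N:7][C@H:3](OC(C)=O)[CH2:2]1>>CO[C:6](/[N:7]=[CH:3]/OC(C)=O)=[CH2:2]`

`CO[C:6]1=[N:7][C@H:3](C2OCCO2)[CH2:2]1>>CO[C:6](/[N:7]=[CH:3]/C1OCCO1)=[CH2:2]`

As drawn, from left to right, either reaction is a four-electron ring opening of a 1-azetine.

The single change between the two structures is the group on C3: acetoxy in the acetoxy member, 1,3-dioxolan-2-yl in the 1,3-dioxolan-2-yl member. The acetoxy group is attached through an oxygen atom, the 1,3-dioxolan-2-yl group through the carbon that stands between the two oxygens of its five-membered ring. Each reactant contains a four-membered ring of one nitrogen and three carbons. Within it, C6 carries a methoxy group and is double-bonded to N7, N7 is singly bonded to C3, and the methylene carbon C2 links C3 to C6. C3 carries one hydrogen and the varied group, and it is a stereocentre in each reactant. In both reactions one bond breaks, the ring bond C2-C3. C6-N7 drops to a single bond, and N7-C3 and C2-C6 each rise to a double bond. The varied group therefore stands directly on C3, one end of the breaking bond. Each product is an open chain: a methylene end C2 double-bonded to C6, which bears the methoxy group, and C6 singly bonded to N7, which is double-bonded to C3, now bearing its hydrogen and the varied group.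

The numbers compared are electronic energies at B3LYP-D3(BJ)/def2-SVP; both members' barriers are counted from the reactant at its lowest located minimum; at 1.0 kcal/mol or less a gap counts as too close to call; the geometries come from the gas phase for both media.

The barriers in the gas phase are 29.4 kcal/mol for the acetoxy member and 38.1 kcal/mol for the 1,3-dioxolan-2-yl member; the acetoxy member's is the lower by 8.7 kcal/mol.

In a conductor-like polarizable continuum model of toluene, the acetoxy member has a barrier of 30.0 kcal/mol and the 1,3-dioxolan-2-yl member one of 38.0 kcal/mol: the two lie 8.0 kcal/mol apart, and the acetoxy member has the lower barrier.

From the gas phase to the conductor-like model of toluene the acetoxy member's barrier moves by +0.6 kcal/mol and the 1,3-dioxolan-2-yl member's by -0.1 kcal/mol; the 1,3-dioxolan-2-yl member's barrier less the acetoxy member's makes a gap of +8.7 kcal/mol before the change and of +8.0 kcal/mol after, a move of 0.7 kcal/mol.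

Over 399 counted pairs, made of 336 reactions of this class, the sizes of the moves have these medians: 0.2 kcal/mol for a barrier, 0.2 kcal/mol for a gap; for eight of ten gaps the move is 0.5 kcal/mol or less; the order that is called in the gas phase, in 266 pairs, stands in the conductor-like model of toluene in 256, is turned round in none and is too close to call in 10; this pair is one of those counted.

With a further pair of the class in view, take the gap in the gas phase as the estimate of the gap in the conductor-like model of toluene, usually to within 0.5 kcal/mol; the barriers themselves move no further in this class: 0.2 kcal/mol in the median against 0.2 kcal/mol; what is counted is how the change of medium carries through a pair, not the error of the continuum model.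

This pair's gap moves by 0.7 kcal/mol, beyond the 0.5 kcal/mol that eight of ten keep; the order of the two holds, with the acetoxy member the lower in the gas phase as in the conductor-like model of toluene.

How often such an estimate holds was counted on some computed cases of the class; for further cases it may hold less often.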